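Which groups sit on the reacting atoms of `COC(=O)[N:6]=[N+:9]=[N-:2].COC(=O)C[C:1]#[CH:4]>>COC(=O)C[c:1]1[n:2][n:9][n:6](C(=O)OC)[cH:4]1`? A methoxycarbonyl group stands directly on N6 of the azide, N9 lies in the middle of the azide chain, and N2 at its end carries no substituent. On the alkyne, C4 bears a hydrogen, and C1 bears a methylene group that joins it to a second ester group. Two bonds form, N6-C4 and N2-C1. The drawn product holds a five-membered ring. As drawn, from left to right, this step is a 1,3-dipolar cycloaddition of an azide to an alkyne.

What would one expect from these structures alone? The forecaster pictured a one-step ring closure in which both linear partners would have to bend. It reasoned that the ester group on N6 should lower the azide's empty orbital and make the azide a better electron acceptor. That should ease the addition and trim the barrier against an alkyl azide. The forecaster judged that the ester group of the alkyne partner would add only weak inductive withdrawal across the methylene. For the end of the step, two pi bonds traded for two sigma bonds and a triazole ring gained should supply the driving force. The forecaster reasoned that the lone pair shared between nitrogen and carbonyl would take something back from an acyl triazole, and it concluded that the ring's gain would still outweigh that loss.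

How high is the barrier, then? Unless the sentence names something else, read every energy as electronic energy at ωB97M-V/def2-TZVP on geometries from B3LYP-D3(BJ)/def2-SVP in the gas phase and every barrier as measured from the separated molecules. The saddle point stands at a 20.7 kcal/mol barrier in electronic energy above the separated molecules at ωB97M-V/def2-TZVP//B3LYP-D3(BJ)/def2-SVP in the gas phase. The blind forecast of 22.0 kcal/mol for the barrier in electronic energy above the separated molecules at ωB97M-V/def2-TZVP//B3LYP-D3(BJ)/def2-SVP in the gas phase was 1.3 kcal/mol too high, which counts as a hit.

Does that number stay put when the level changes and the geometries stay? Keeping the structures of the saddle point and of the minima on both sides as B3LYP-D3(BJ)/def2-SVP gave them, the barrier in electronic energy above the separated molecules in the gas phase is 13.9 kcal/mol at B3LYP-D3(BJ)/def2-SVP, 17.8 kcal/mol at B3LYP/6-31G(d), 12.7 kcal/mol at B3LYP-D3(BJ)/6-31G(d), 22.4 kcal/mol at ωB97X-D/def2-TZVP and 20.7 kcal/mol at ωB97M-V/def2-TZVP. Each of these can be held against the level that produced the geometries. Set against B3LYP-D3(BJ)/def2-SVP, B3LYP/6-31G(d)//B3LYP-D3(BJ)/def2-SVP raises the barrier, counted from the separated molecules, by 3.9 kcal/mol; both barriers are in electronic energy in the gas phase. Next, set against B3LYP-D3(BJ)/def2-SVP, B3LYP-D3(BJ)/6-31G(d)//B3LYP-D3(BJ)/def2-SVP lowers the barrier, counted from the separated molecules, by 1.2 kcal/mol; both barriers are in electronic energy in the gas phase. Lastly, set against B3LYP-D3(BJ)/def2-SVP, ωB97X-D/def2-TZVP//B3LYP-D3(BJ)/def2-SVP raises the barrier, counted from the separated molecules, by 8.5 kcal/mol; both barriers are in electronic energy in the gas phase.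

Where does the step lead? The path closes with a reaction energy that comes to -60.1 kcal/mol in electronic energy between the minima at the two ends of the path at ωB97M-V/def2-TZVP//B3LYP-D3(BJ)/def2-SVP in the gas phase. The same two minima have a reaction energy that comes to -58.9 kcal/mol in electronic energy between the minima at the two ends of the path at B3LYP-D3(BJ)/def2-SVP in the gas phase. The calculation adds a reaction energy that comes to -69.8 kcal/mol in electronic energy between the separate, relaxed molecules of the two sides at ωB97M-V/def2-TZVP//B3LYP-D3(BJ)/def2-SVP in the gas phase. The blind forecast of -56.0 kcal/mol for the reaction energy in electronic energy between the separate, relaxed molecules of the two sides at ωB97M-V/def2-TZVP//B3LYP-D3(BJ)/def2-SVP in the gas phase was 13.8 kcal/mol too high.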